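The forecaster reasoned from the drawn structures and the bonds that change, with no calculated number in view. The reaction in front of it: `O=c1o[cH:7][cH:6][cH:3][cH:9]1.O=C/[CH:4]=[CH:8]/c1ccco1>>O=C[C@H:4]1[C@@H:9]2C(=O)O[C@@H:7]([CH:6]=[CH:3]2)[C@@H:8]1c1ccco1`. As drawn, from left to right, this step is a Diels-Alder reaction of a 2-pyrone with an alkene. Partner A is `O=c1[cH:9][cH:3][cH:6][cH:7]o1`, which bears C3, C6, C7 and C9, and partner B is `O=C/[CH:4]=[CH:8]/c1ccco1`, which bears C4 and C8. Partner A is a six-membered ring holding one ring oxygen with a carbonyl carbon beside it. C7 is bonded to the ring oxygen and C9 to the carbonyl carbon. In partner B the aldehyde group stands on C4 and the furan ring on C8. Two bonds form, C9-C4 and C7-C8. C3-C6 rises to a double bond, while C9-C3, C6-C7 and C4-C8 each drop to a single bond.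

The forecaster mistook C7 for the electron-rich end of the diene unit and C9 for the poorer end, whereas in this pyrone C9 is the richer end and C7 the poorer. It reasoned that the aldehyde on C4 would drain electron density from C8. On the mistaken view of the diene unit, joining C7 to C8 would pair a rich end with a poor one, so the forecaster expected a clearly uneven transition state. The forecaster guessed that C7-C8 would be the shorter forming bond and C9-C4 the longer. It thought the furan ring on C8 would keep C7-C8 from getting extremely short. For the barrier, the forecaster argued that partner A would have to give up part of its ring delocalization. It argued that the polarized alkene with its aldehyde should pull the cost back down. The forecaster concluded that these two effects should settle the height of the barrier. The forecaster reasoned that trading two pi bonds for two sigma bonds should make the step exothermic, so the transition state should be early. It pictured the forming bonds still long at that point.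

Now the calculation. Energies are given in electronic energy at ωB97M-V/def2-TZVP//B3LYP-D3(BJ)/def2-SVP in the gas phase and a barrier is counted from the separated molecules, unless something else is named. How many stages does the path have? The path has a single stage. As for the climb, the calculation first offers a barrier of 16.6 kcal/mol at B3LYP-D3(BJ)/def2-SVP in the gas phase, in electronic energy, above the separated molecules. The figure to keep is a barrier of 19.5 kcal/mol at ωB97M-V/def2-TZVP//B3LYP-D3(BJ)/def2-SVP in the gas phase, in electronic energy, above the separated molecules. The blind forecast of 21.0 kcal/mol for the barrier in electronic energy above the separated molecules at ωB97M-V/def2-TZVP//B3LYP-D3(BJ)/def2-SVP in the gas phase lies 1.5 kcal/mol over the calculated value and counts as a hit. For the whole step the calculation has a -23.1 kcal/mol reaction energy at ωB97M-V/def2-TZVP//B3LYP-D3(BJ)/def2-SVP in the gas phase, in electronic energy, between the separate, relaxed molecules of the two sides.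

Reshaping the partners comes next. The electronic distortion energy of partner A at B3LYP-D3(BJ)/def2-SVP in the gas phase, 26.9 kcal/mol, is larger than that of partner B, 16.4 kcal/mol. Once distorted, the two meet with an electronic interaction energy of -26.8 kcal/mol between the two distorted partners at the transition state at B3LYP-D3(BJ)/def2-SVP in the gas phase. The frontier orbitals are the next thing to look at. The gap from the HOMO of partner A to the LUMO of partner B at B3LYP-D3(BJ)/def2-SVP, 4.4 eV, and the gap from the HOMO of partner B to the LUMO of partner A at B3LYP-D3(BJ)/def2-SVP, 4.4 eV, are about the same.

The saddle point has the aldehyde carbonyl group s-cis to the reacting C4-C8 double bond. Its forming bonds are the next question. The optimised structure has C9-C4 measuring 2.19 Å at the transition state. The forecast of 2.52 Å for C9-C4 is 0.33 Å longer than the calculated value. The other new bond is C7-C8 measuring 2.09 Å. The forecast of 2.12 Å for C7-C8 is 0.03 Å longer than the calculated value and counts as a hit. For scale, compare C9-C4 measuring 1.57 Å at the product end of the path and C7-C8 measuring 1.56 Å.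

How far have the bonds come? Bond orders are Wiberg bond orders in the IAO basis and charges are IAO charges, at B3LYP-D3(BJ)/def2-SVP. The forming bonds show C9-C4 with a bond order of 0.40 at the transition state and C7-C8 with a bond order of 0.45. In the ring of partner A the calculation has C3-C6 with a bond order of 1.53, C9-C3 with a bond order of 1.31 and C6-C7 with a bond order of 1.29. Partner B adds C4-C8 with a bond order of 1.29. Partner A has given up 0.04 e of charge at the transition state, and partner B has taken up 0.04 e of charge at the transition state. C9-C4 has made 42% of its change in bond order at the transition state, and C7-C8 has made 47% of its change in bond order. On average the two forming bonds stand at 45% of their change in bond order. The blind forecast that the transition state would be early does not hold: this is a central transition state.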